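In `C[C@@H]1[C@@H](C=O)[C@H:8]2[CH:5]=[CH:2][C@@H:7]1[N:6]=[N:3]2>>C[C@@H]1[C@@H](C=O)[CH:8]=[CH:5][CH:2]=[CH:7]1.[N:6]#[N:3]`, C7 and C8 each carry one hydrogen, a ring carbon bearing a methyl group is bonded to C7, and a ring carbon bearing a formyl group is bonded to C8. Those two substituted carbons are bonded to each other. The reactant's carbon skeleton is a six-membered ring with one double bond. That double bond is C5-C2, and C5 and C2 link C8 to C7 on one path round the ring. A second link between C7 and C8 runs through N6 and N3, which share a double bond. One molecule goes in and two come out. C7-N6 breaks and N3-C8 breaks, releasing the two nitrogens as dinitrogen, with N6-N3 rising to a triple bond. In the same step, C7-C2 rises to a double bond, C8-C5 rises to a double bond, and C5-C2 drops to a single bond. The carbon product is a cyclohexadiene: C7 and C8, now bound to no nitrogen, are the ends of its diene.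

For this reaction's class there is a card (the numbers of one class's reactions, counted together), made from 37 reactions that we computed ourselves; as drawn, each is a retro-Diels-Alder loss of dinitrogen from the bridged adduct of an azine and an alkene or allene; all of them start from the adduct of 3-methyl-1,2,4,5-tetrazine, pyridazine or a 1,2,4-triazine, and ethene, a monosubstituted alkene, an (E)-1,2-disubstituted alkene, a 1,1-disubstituted alkene or a cyclopropene; their size: 9 to 12 non-hydrogen atoms in all. The level is ωB97M-V/def2-TZVP//B3LYP-D3(BJ)/def2-SVP in the gas phase, the energies are electronic, and a barrier counts from the minimum at the reactant end of the path. With 10.0 kcal/mol as their median, eight of ten of the card's barriers fall between 8.8 kcal/mol and 11.4 kcal/mol. With each member left out in turn, the median of the others misses its barrier by 0.8 kcal/mol on the mean and comes within two kcal/mol for 92% of them. The other members' median gives this reaction 10.0 kcal/mol. This reaction's barrier from the calculation itself is 9.9 kcal/mol. Of the card's barriers eight in ten fill a range, and this one lies inside it. The estimate is 0.1 kcal/mol too high; this miss is smaller than the card's mean error, 0.8 kcal/mol. The two breaking bonds go by length on the card: the shorter of each reaction with the shorter ones, the longer with the longer; at the saddle point, the shorter breaking bond (C7-N6 here) spans 1.79 Å to 1.82 Å over the card's middle eight tenths, is estimated at 1.81 Å and calculated at 1.80 Å; the longer breaking bond (N3-C8 here) spans 1.81 Å to 1.84 Å over the card's middle eight tenths, is estimated at 1.83 Å and calculated at 1.84 Å.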